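Here is the step on the board: `CO[Si:8]OC.CC(C)(C)[SiH3:9]>>CO[SiH:8](OC)[SiH2:9]C(C)(C)C`. Si8 carries two methoxy groups and nothing else as drawn. Si9 carries a tert-butyl group and three hydrogens, and H9 is one of those three. Partner A is `CO[Si:8]OC`, which bears Si8, and partner B is `CC(C)(C)[SiH3:9]`, which bears H9 and Si9.

Now we compare the two sides. In the product, Si8 has four neighbours: the two oxygens, Si9 and the former H9. Si9 has kept its tert-butyl group and two of its hydrogens. Reading across the arrow, Si8-Si9 forms, Si8-H9 forms, and Si9-H9 breaks. The step drawn here, read from left to right, is an insertion of a silylene into the Si-H bond of a hydrosilane.

That leaves us several questions for the board. Do these three changes belong to a single stage of the path, or does something sit between the two ends? What do the three bonds look like at the saddle point? Which way does electron density move between the partners? And what does it cost to bend each partner into shape?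

We start with the path itself: the path has a single stage. At the saddle point the optimised structure has Si8-Si9 at 2.38 Å and Si8-H9 at 1.82 Å and Si9-H9 at 1.72 Å at the transition state. For scale, we write the ends of the path beside these: Si9-H9 at 1.49 Å at the reactant end of the path, with Si8-Si9 at 2.35 Å at the product end of the path and Si8-H9 at 1.50 Å.

Before we go on, a word on our yardstick: the bond orders are of Wiberg's kind, in the IAO basis and the charges are IAO charges, at B3LYP-D3(BJ)/def2-SVP. How far has each bond come? Si8-Si9 has made 74% of its change in bond order at the transition state, while Si8-H9 has made 54% of its change in bond order. On the breaking side, Si9-H9 has made 57% of its change in bond order. Setting the forming bonds side by side, Si8-Si9 is further along than Si8-H9 at the transition state.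

Where, then, does this point stand between reactants and product? On average the three forming and breaking bonds stand at 62% of their change in bond order at the transition state, and the saddle point is late.

Next we turn to the electrons. Which partner gives them up? Partner A has given up 0.06 e of charge at the transition state, and partner B has taken up 0.06 e of charge at the transition state. On Si8 itself we compare Si8 with a charge of 0.75 e at the reactant end of the path with Si8 with a charge of 0.84 e at the transition state. Which pairing of frontier orbitals lies closer? The gap from the HOMO of partner A to the LUMO of partner B at B3LYP-D3(BJ)/def2-SVP, 7.5 eV, is larger than the gap from the HOMO of partner B to the LUMO of partner A at B3LYP-D3(BJ)/def2-SVP, 6.6 eV.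

Now we need energies. What follows is enthalpy at ωB97M-V/def2-TZVP on geometries from B3LYP-D3(BJ)/def2-SVP in the gas phase, with each barrier counted from the separated molecules, wherever nothing else is named. How high is the climb? The calculation gives a 21.0 kcal/mol barrier above the separated molecules, in enthalpy at ωB97M-V/def2-TZVP//B3LYP-D3(BJ)/def2-SVP in the gas phase.

What goes into that climb, partner by partner? The electronic distortion energy of partner A at B3LYP-D3(BJ)/def2-SVP in the gas phase, 4.4 kcal/mol, is smaller than that of partner B, 30.6 kcal/mol. Bringing in the contact between the two, the 4.4 kcal/mol of electronic energy to distort partner A, the 30.6 kcal/mol of electronic energy to distort partner B and the electronic interaction energy of -13.5 kcal/mol between them add up to the barrier of 21.5 kcal/mol in electronic energy above the separated molecules at B3LYP-D3(BJ)/def2-SVP in the gas phase.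

Where does the step end? Our last entry on the board is a -24.4 kcal/mol reaction energy between the separate, relaxed molecules of the two sides, in enthalpy at ωB97M-V/def2-TZVP//B3LYP-D3(BJ)/def2-SVP in the gas phase.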